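Take this reaction and look at what sits on and next to the reacting atoms: `O=C(O)C[CH:8](O)[N+:3]#[C-:6]>>O=C(O)C[CH:8](O)[C:6]#[N:3]`. This step is classed by the bonds that change in it: a carbon-carbon bond forms and a carbon-nitrogen bond breaks; the other members are steps that start from one molecule, taken from a public data set and computed anew, that share this pattern. Of a structure only the changing bonds, and which of them have an atom in common, decide on membership; 10 non-hydrogen atoms is the largest member's size.

What does C8 carry in the reactant? It is a saturated carbon with four neighbours: one hydrogen, a hydroxyl group, a methylene carbon and N3. That methylene carbon carries a carboxylic acid group. And what is N3? You can read it as the inner atom of an isocyano group, joined to C8 by a single bond and to C6 by a triple bond. C6 is the terminal atom of that group, bonded to N3 alone. Where are the formal charges? They stand on these two atoms: plus on N3, minus on C6. The molecule is an open chain, with no ring anywhere in the drawing. Which bonds change? The C8-C6 bond forms and the C8-N3 bond breaks, and the two-atom group ends up attached to C8 through its other end. What is new in the product? C8 now bears C6, the inner atom of a cyano group, N3 is the terminal atom, and the formal charges are gone.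

On geometries from B3LYP-D3(BJ)/def2-SVP throughout: electronic energies in the gas phase, with barriers from the minimum at the reactant end of the path. Between M06-2X/def2-TZVP and ωB97M-V/def2-TZVP this step's barrier moves by -1.4 kcal/mol: from 37.3 kcal/mol to 35.9 kcal/mol. Of its class 155 steps are computed alike: for them that move has a median of -0.4 kcal/mol, and eight of ten lie between -1.3 kcal/mol and +1.2 kcal/mol: this step lies under the lower end of that span. The class's median move is small, -0.4 kcal/mol, so it is the allowance that counts; what carries over to a next step computed alike is the barrier at M06-2X/def2-TZVP plus the class's median, with an allowance of 1.6 kcal/mol, as an estimate of the barrier at ωB97M-V/def2-TZVP: in the class itself that held for eight of ten or more of the steps. On this step itself the barrier at M06-2X/def2-TZVP lies 1.4 kcal/mol from the one at ωB97M-V/def2-TZVP; the median added brings it to 36.9 kcal/mol, 1.0 kcal/mol away: within the allowance; the allowance is the greater distance from the median to an end of the span, so a step past the end nearer the median may still lie within it. This step is itself among the 155 steps counted.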